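Which groups sit on and next to the reacting atoms of this step, `CC(=O)O[C@H:1]1[C:8](=O)[C:3](C)=[C:2]1C>>CC(=O)O/[CH:1]=[C:2](/C)[C:3](C)=[C:8]=O`?

The step drawn here, read from left to right, is an electrocyclic ring opening of a cyclobutenone to a vinylketene.

The reactant holds a four-membered ring of C1, C8, C3 and C2. C1 carries an acetoxy group, attached through its ester oxygen, and one hydrogen. C8, next to it in the ring, is a carbonyl carbon. C2 and C3 each carry a methyl group and share the double bond of the ring.

Which bonds change, and between which atoms? C8-C1 breaks, which parts the carbonyl carbon from the carbon that bears the acetoxy group. C2-C1 rises to a double bond, C3-C2 drops to a single bond, and C8-C3 rises to a double bond.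

What stands at the two ends of the product? It is an open chain that runs C1, C2, C3, C8. At one end, C1 is a vinylic carbon with the acetoxy group and its hydrogen. At the other end, C8 is the ketene carbon, with a double bond to its oxygen and another to C3.

All barriers rest on electronic energies from B3LYP-D3(BJ)/def2-SVP; as its zero a barrier has the reactant at its lowest located minimum; a solvent model enters by single points alone, on the geometries optimised in the gas phase. From the gas phase to a conductor-like polarizable continuum model of toluene this step's barrier goes from 36.0 kcal/mol to 36.3 kcal/mol, and the shift is +0.3 kcal/mol. Across the 919 steps counted in this class, this change of medium moves the barrier by +0.8 kcal/mol in the median; +0.3 kcal/mol to +1.1 kcal/mol covers eight of ten steps; this step belongs to those counted and lies at the lower edge of that span. With a further step of the class in view, to get the barrier in the conductor-like model of toluene, add 0.8 kcal/mol to the one in the gas phase, plus or minus 0.5 kcal/mol, the span's greatest distance from the median; the margin takes up the spread of the shift: how near a continuum model comes to a real solvent is another matter; with 0.5 kcal/mol of margin on 0.8 kcal/mol, eight cases of ten share the sign of the shift, while its size runs from +0.3 kcal/mol to +1.1 kcal/mol. Taking this step as the case, 36.0 kcal/mol plus 0.8 kcal/mol is 36.8 kcal/mol; in the conductor-like model of toluene the calculation finds 36.3 kcal/mol, a distance of 0.5 kcal/mol, inside the margin; with nothing added the gap would be 0.3 kcal/mol: on this step the rule does worse than leaving the barrier as it is.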